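Start with the bond that forms and the bond that breaks: `[Pd+:5](<-[OH:4][B-:8]([OH:3])(O)[c:2]1cccs1)(<-[P:7](c1ccccc1)(c1ccccc1)c1ccccc1)[c:6]1c(C(Nc2c(cccc2)-c2ccccc2)=[O:1])cn(n1)C>>[Pd:5](<-[P:7](c1ccccc1)(c1ccccc1)c1ccccc1)([c:6]1c(C(=[O:1])Nc2c(cccc2)-c2ccccc2)cn(C)n1)([c:2]1sccc1)<-[OH:4][B:8](O)[OH:3]`. C2 leaves B8 for Pd5. As drawn, the step is a transmetalation from a bound boronate. The phosphine is triphenylphosphine, bound through P7. Pd5 also holds C6 of the pyrazole ring and the oxygen O4, and O4 sits on both Pd5 and B8. At the start C2 is bound to B8 and already reaches the fourth site on Pd5. Besides O4 and the thienyl carbon C2, B8 carries hydroxy oxygens, and H3 sits on one of these. Both energies and geometries are those of OrbMol v2, which is a neural network potential. On the pyrazole ring, beside C6, hangs an amide with carbonyl oxygen O1 and a biphenyl group on its nitrogen.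

The forecaster saw a cationic palladium centre with its fourth site already taken by a loose contact from C2, and judged that the ring through palladium, oxygen, boron and carbon was pre-organised and that no ligand had to leave. An electron-rich thienyl group on anionic boron looked like a very good migrating group and the cationic metal looked strongly electrophilic, so the forecaster went for a low barrier. Some strain still seemed to remain, with C2 having to sit opposite the phosphine, the ring being tight and boron still having to release carbon, and that pushed the estimate up somewhat. The saddle point was pictured as fairly early, with the thienyl ring tilted to bridge palladium and boron, the metal-carbon contact tightening only a little and the carbon-boron bond stretching. The end looked strongly downhill, a neutral diorganopalladium with a true metal-carbon bond and no charge separation left between cationic palladium and anionic boron, which the forecaster counted as a large gain in the gas phase. Boron was going to turn planar, and the boric-acid-like fragment was thought to stay only weakly held through O4 opposite the strongly donating C6, a cost that trimmed the predicted drop.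

The potential aims to copy ωB97M-V in def2-TZVPD. Now the numbers. Gas-phase electronic energy is meant, counted from the starting minimum, except where stated. The step crosses a barrier of 3.2 kcal/mol in electronic energy. The path started from a single initial conformer. For the barrier in electronic energy the forecast stood at 9.0 kcal/mol, 5.8 kcal/mol too high. Thermal terms give a barrier of 4.2 kcal/mol in free energy at 298 K, low modes after Grimme.

Geometry next. At the saddle point C2 stands opposite P7, and O4 opposite C6. Pd5-C2 runs from 2.27 Å at the start to 2.14 Å in the transition structure and to 2.02 Å at the end. The guess for the forming bond at the saddle point, 2.25 Å, came out 0.11 Å too long. At the start C2-B8 is 1.67 Å, at the saddle point 1.92 Å. The guess of 1.88 Å for the breaking bond at the saddle point lay 0.04 Å too short. At the start the angle Pd5-C2-B8 is 85°, at the transition state 79°. Pd5-O4 is 2.12 Å at the start and 2.14 Å at the transition state. At the transition state B8-O4 reads 1.50 Å; it is 1.57 Å at the start and 1.41 Å at the end. The sum of the three oxygen-boron-oxygen angles at B8 goes from 330° at the start to 340° at the saddle and to 360° at the end. Pd5-P7 is 2.26 Å at the start, 2.30 Å in the transition structure and 2.38 Å at the end. The contact H3···O1 moves from 2.9 Å through 2.1 Å in the transition structure to 1.9 Å.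

Then the energy of the whole step. The end lies 11.9 kcal/mol below the start in electronic energy. The guess of -17.0 kcal/mol for end minus start in electronic energy was 5.1 kcal/mol too low. The free energy of the step at 298 K comes to -12.0 kcal/mol. The profile also carries a return barrier of 15.1 kcal/mol in electronic energy. Only this step of the coupling was computed, starting from the bound boronate.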